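`CC[C:7](CCC#N)([CH2:4]C)[S@@:8](C)=[O:5]`

What sits on the reacting atoms? C7 carries the sulfoxide sulfur S8, two ethyl groups and a chain of two methylene groups that ends in the cyano group. The methylene carbon of one ethyl group is C4, which bears H4, a second hydrogen and a methyl group. S8 bears a methyl group and O5, and the sulfur-oxygen bond is drawn double.

The reaction as drawn is `CC[C:7](CCC#N)([CH2:4]C)[S@@:8](C)=[O:5]>>CC/[C:7](CCC#N)=[CH:4]/C.C[S:8][OH:5]`.

As drawn, from left to right, this step is a sulfoxide syn elimination.

Which bonds change? H4 passes from C4 to O5: H4-C4 breaks and H4-O5 forms. C7-S8 breaks in the same step, and C4-C7 rises to a double bond.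

What are the two products? One is the alkene `C/[CH:4]=[C:7](/CC)CCC#N`, where C4 bears one hydrogen and the methyl group, and that methyl group is drawn trans to the ethyl group on C7. The other is methanesulfenic acid, `C[S:8][OH:5]`, where S8 is joined to its methyl group and by a single bond to O5, which bears the former H4.

One level serves throughout, B3LYP-D3(BJ)/def2-SVP, and the energies are electronic; the geometries are those optimised in the gas phase, and a solvent model enters by single-point energies on them; each barrier stands above the reactant at its lowest located minimum.

The barrier of this step is 23.7 kcal/mol in a conductor-like polarizable continuum model of acetonitrile, 23.2 kcal/mol in the SMD (solvation model based on density) continuum model of acetonitrile; that makes a shift of -0.5 kcal/mol.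

In the class as counted, 117 steps, a median shift of -0.7 kcal/mol is found, and a span of -1.0 kcal/mol to -0.4 kcal/mol for eight of ten; this step is not one of the counted; it lies within that span.

With a further step of the class in view, the barrier in the SMD model of acetonitrile is estimated as the one in the conductor-like model of acetonitrile less 0.7 kcal/mol; the margin on that is 0.3 kcal/mol (so far does the span reach from its median); such a margin leaves each model's own error aside.

With this step's own numbers the rule reads 23.7 kcal/mol less 0.7 kcal/mol, or 23.0 kcal/mol; in the SMD model of acetonitrile the calculation finds 23.2 kcal/mol, so that 0.2 kcal/mol lies between the two, inside the margin; the barrier in the conductor-like model of acetonitrile, left as it is, lies 0.5 kcal/mol from the value computed in the SMD model of acetonitrile. On the same geometries the more reliable ωB97M-V/def2-TZVP puts this step's gas-phase barrier 12.7 kcal/mol higher than B3LYP-D3(BJ)/def2-SVP does.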